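Two reactions, alike except at one carbon. The methyl member is drawn as `C/[N+:6]([CH2-:4])=[CH:5]\C.c1cc(C[C:2]#[CH:1])co1>>C[N:6]1[CH2:4][C:2](Cc2ccoc2)=[CH:1][C@H:5]1C`, and the vinyl member as `C=C/[CH:5]=[N+:6](\C)[CH2-:4].c1cc(C[C:2]#[CH:1])co1>>C=C[C@H:5]1[N:6](C)[CH2:4][C:2](Cc2ccoc2)=[CH:1]1`.

Both use the same alkyne, a terminal triple bond joined through a methylene group to a furan ring. C1 is its terminal carbon, and C2 is the carbon that bears the side chain. The other partner is a chain of three atoms: C4, a bare methylene end, is joined to N6, and N6, which also bears a methyl group, is joined to C5. C5 carries one hydrogen and the group that varies: a methyl group in `[CH2-:4]/[N+:6](C)=[CH:5]/C` and a vinyl group in `C=C/[CH:5]=[N+:6](/[CH2-:4])C`. The bonds C5-C1 and C4-C2 form, and a five-membered ring closes through N6, C4, C2, C1 and C5. The group that varies sits directly on an atom that takes a new bond.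

What should that group do? The forecaster reasoned that the ylide would donate from its filled frontier orbital into the empty orbital of the alkyne. It reasoned that the vinyl group would extend the conjugation of the ylide and raise that orbital. A raised orbital should make the ylide a slightly better donor. The forecaster expected the vinyl member to lie below the methyl member in barrier and guessed a size for the gap.

For the energies from here on, unless the sentence names something else, read every energy as electronic energy at ωB97M-V/def2-TZVP on geometries from B3LYP-D3(BJ)/def2-SVP in the gas phase and every barrier as measured from the separated molecules. Now the two barriers. The blind forecast that the vinyl member would have the lower barrier does not hold: the barrier in electronic energy above the separated molecules at ωB97M-V/def2-TZVP//B3LYP-D3(BJ)/def2-SVP in the gas phase for the methyl member, -2.9 kcal/mol, is lower than that for the vinyl member, -0.9 kcal/mol. The blind forecast of 1.5 kcal/mol for the gap by which the vinyl member would lie below the other, both barriers taken in electronic energy above the separated molecules at ωB97M-V/def2-TZVP//B3LYP-D3(BJ)/def2-SVP in the gas phase, came out 3.5 kcal/mol too large.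

In the calculation, the barrier in electronic energy above the separated molecules at ωB97M-V/def2-TZVP//B3LYP-D3(BJ)/def2-SVP in the gas phase of the methyl member lies 2.0 kcal/mol below that of the vinyl member. On the second set of energies, the barrier in electronic energy above the separated molecules at B3LYP-D3(BJ)/def2-SVP in the gas phase for the methyl member, -5.2 kcal/mol, is lower than that for the vinyl member, -2.9 kcal/mol.

What do the two transition states look like? For the bonds and atoms that come next, by bond order is meant the Wiberg bond order in the IAO basis, by charge the IAO charge, at B3LYP-D3(BJ)/def2-SVP. The transition state is early in both members.

The bond to ask about now is C5-C1, at the carbon that holds the group. The two members are about the same in the share of its change in bond order that C5-C1 has made, the charge on C1 and the charge on C2, all at the transition state.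

The other forming bond is C4-C2, at the methylene end of the ylide. The share of its change in bond order that C4-C2 has made at the transition state of the methyl member, 16%, is smaller than that at the transition state of the vinyl member, 23%.

How evenly do the two forming bonds move within each member? At the transition state of the methyl member, C4-C2 and C5-C1 are about equally far along, and C4-C2 and C5-C1 are about equally far along at the transition state of the vinyl member.

Where does each member end up, once the ring has closed? The reaction energy in electronic energy between the separate, relaxed molecules of the two sides at ωB97M-V/def2-TZVP//B3LYP-D3(BJ)/def2-SVP in the gas phase for the vinyl member, -84.6 kcal/mol, is higher than that for the methyl member, -93.0 kcal/mol.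

One atom remains, C4 itself. At that atom, the charge on C4 at the transition state of the methyl member, -0.34 e, is more negative than that at the transition state of the vinyl member, -0.27 e.

Does the charge on C4 go along with the barrier here?

In this pair the lower barrier in electronic energy above the separated molecules at ωB97M-V/def2-TZVP//B3LYP-D3(BJ)/def2-SVP in the gas phase goes with the more negative charge on C4 at the transition state.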